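Which bonds change in the reaction below, and how does the calculation treat its barrier?

The structures as drawn, `C/[N:9]=[N+:2](\C)[N-:4]C(=O)C(F)F.Cl[C:8]#[CH:3]>>C[N:9]1[N:2](C)[N:4](C(=O)C(F)F)[CH:3]=[C:8]1Cl`, carry a methyl group on N9, a second methyl group on N2 and a difluoroacetyl group on N4, whose carbonyl carbon is bonded directly to N4.

As drawn, from left to right, this step is a 1,3-dipolar cycloaddition of an azimine to an alkyne.

The first molecule, `C/[N:9]=[N+:2](\C)[N-:4]C(=O)C(F)F`, is an open chain of three nitrogen atoms in the sequence N9, N2, N4. N9 and N2 share a double bond, and N2 and N4 share a single bond. N2 bears the formal positive charge and N4 the formal negative charge. The second molecule, `[CH:3]#[C:8]Cl`, is a two-carbon alkyne: C8 bears a chlorine atom, C3 bears a hydrogen atom, and a triple bond joins the two carbons.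

Two bonds form, and each joins an end of the nitrogen chain to a carbon of the alkyne. N9-C8 forms between the methyl-bearing end of the chain and the chlorine-bearing carbon. N4-C3 forms between the acyl-bearing end and the hydrogen-bearing carbon. At the saddle point the reacting atoms N9, N2, N4, C3 and C8 form a ring of five atoms. N9-N2 drops to a single bond. C8-C3 is a triple bond in the alkyne and a double bond in the product.

The product, `CN1C(Cl)=CN(C(=O)C(F)F)N1C`, holds a new five-membered ring of three nitrogen atoms and two carbon atoms, and its three nitrogen atoms carry no formal charge.

Counted from the separated molecules; in this class two molecules meet at the saddle point; all at B3LYP-D3(BJ)/def2-SVP in the gas phase, the geometries and harmonic frequencies too. Zero-point energy is what a molecule's vibrations keep at absolute zero; a barrier takes in its change from starting point to saddle point. This reaction's barrier: 5.6 kcal/mol in electronic energy, 6.3 kcal/mol with zero-point energy; the correction is +0.7 kcal/mol. In the 338 reactions counted for this class the median correction is +1.0 kcal/mol, four in five from +0.7 kcal/mol to +1.3 kcal/mol. Among these reactions a correction of +1.0 kcal/mol brought the electronic barrier to the one with zero-point energy, within a margin of 0.3 kcal/mol, in at least four cases in five. Here: 6.6 kcal/mol by the sum, 6.3 kcal/mol by the calculation: 0.3 kcal/mol apart, inside the margin.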